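Which groups sit on the reacting atoms of `c1ccc([C:3]([O:8][CH2:5][CH:7]=[CH2:2])=[S:6])nc1>>c1ccc([C:3](=[O:8])[S:6][CH2:2][CH:7]=[CH2:5])nc1`? On the left, C3 is a thiocarbonyl carbon: it carries a pyridine ring, joined through the ring carbon next to the ring nitrogen, a double bond to S6 and a single bond to O8. O8 carries an allyl chain, in which C5 is the methylene bonded to oxygen, C7 the methine carbon and C2 the terminal methylene.

As drawn, from left to right, this step is a [3,3] rearrangement of an O-allylic thiono compound to the S-allylic thiolo compound, drawn as one step.

What stands on the right? There C3 is a carbonyl carbon, carrying the pyridine ring, a double bond to O8 and a single bond to S6. S6 carries the allyl chain through C2, and C5 is now the terminal methylene.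

Which bonds are new and which are gone? S6-C2 forms, joining sulfur to the carbon at the far end of the chain. O8-C5 breaks, which parts the chain from oxygen. Neither C5 nor C2 bears a substituent: each has two hydrogens.

What becomes of the double bonds? C3-O8 rises to a double bond and S6-C3 drops to a single bond. C5-C7 rises to a double bond and C7-C2 drops to a single bond.

All energies are electronic energies in the gas phase; by reaction energy is meant the difference between the reactant and the product, each at its lowest located minimum; the two levels differ in how the energy is computed, not in the structures: the geometries are those of B3LYP-D3(BJ)/def2-SVP. At B3LYP-D3(BJ)/def2-SVP this step's reaction energy is -13.3 kcal/mol; at ωB97M-V/def2-TZVP it is -14.8 kcal/mol, a shift of -1.5 kcal/mol. Over 344 counted steps of this class, shifts run from -1.9 kcal/mol to -0.8 kcal/mol in eight cases of ten, with a median of -1.3 kcal/mol; this step, one of those counted, lies inside that span. For a further step of this class, its reaction energy at B3LYP-D3(BJ)/def2-SVP less 1.3 kcal/mol stands for the one at ωB97M-V/def2-TZVP; 0.6 kcal/mol is the margin (how far that span reaches from its median); the margin tells how well the one level can stand in for the other in this class, not how accurate either is. Worked on this step, -13.3 kcal/mol less 1.3 kcal/mol makes -14.6 kcal/mol; at ωB97M-V/def2-TZVP the calculation gives -14.8 kcal/mol; the two values lie 0.2 kcal/mol apart, inside the margin.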